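`COC(=O)c1ccc(/[CH:7]=[CH:5]/[CH2:6][S:3][C:4]#[N:9])cc1>>COC(=O)c1ccc([C@H:7]([CH:5]=[CH2:6])[N:9]=[C:4]=[S:3])cc1`

`C/[CH:7]=[CH:5]/[CH2:6][S:3][C:4]#[N:9]>>C[C@@H:7]([CH:5]=[CH2:6])[N:9]=[C:4]=[S:3]`

Each of the two reactions drawn here, read from left to right, is a [3,3]-sigmatropic rearrangement of an allylic cyanate or thiocyanate to an isocyanate or isothiocyanate.

The single change between the two structures is the group on C7: a 4-(methoxycarbonyl)phenyl group in the 4-(methoxycarbonyl)phenyl member, a benzene ring with a methyl ester opposite its link to C7, and a plain methyl group in the methyl member. The rest of the drawing is shared. Each starting material is an allylic thiocyanate with a three-carbon chain running C7, C5, C6. C7 and C5 share the double bond, and C6 is a methylene carbon bonded to sulfur S3. S3 carries the cyano group, with C4 triple-bonded to N9.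

In both reactions N9-C7 forms and S3-C6 breaks. In the same step C6-C5 rises to a double bond and C5-C7 drops to a single bond. C4-S3 rises to a double bond, and the triple bond N9-C4 becomes a double bond. The reacting atoms N9, C4, S3, C6, C5 and C7 form a ring of six atoms at the transition state. The changed group therefore sits directly on an atom that gains a bond.

Each product is an allylic isothiocyanate. Its C7 is a stereocentre bearing hydrogen, the varied group, the vinyl group made of C5 and C6, and N9 of the isothiocyanate group.

The zero of both barriers is the reactant at its lowest located minimum; every barrier below is an electronic energy in the gas phase; at 1.0 kcal/mol or less a gap counts as too close to call; the geometries come from B3LYP-D3(BJ)/def2-SVP for both levels.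

At M06-2X/def2-TZVP one finds a barrier of 26.5 kcal/mol for the 4-(methoxycarbonyl)phenyl member and of 24.6 kcal/mol for the methyl member, a gap of 1.9 kcal/mol with the methyl member as the lower.

The barriers at ωB97M-V/def2-TZVP are 26.8 kcal/mol for the 4-(methoxycarbonyl)phenyl member and 25.2 kcal/mol for the methyl member; the gap is 1.6 kcal/mol, and the lower barrier is the methyl member's.

From M06-2X/def2-TZVP to ωB97M-V/def2-TZVP the 4-(methoxycarbonyl)phenyl member's barrier moves by +0.3 kcal/mol and the methyl member's by +0.6 kcal/mol; the gap, the methyl member's barrier less the 4-(methoxycarbonyl)phenyl member's, goes from -1.9 kcal/mol to -1.6 kcal/mol: a move of 0.3 kcal/mol.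

Among 206 counted pairs that 148 reactions of the class form, the sizes of the moves have these medians: 2.4 kcal/mol for a barrier, 0.2 kcal/mol for a gap; for eight of ten gaps the move is 0.3 kcal/mol or less; counted over the 139 pairs whose gap is called at M06-2X/def2-TZVP: the same order at ωB97M-V/def2-TZVP in 134, the other order in none, too close to call in 5; this pair is one of those counted.

Should a further pair of this class come up, take the gap at M06-2X/def2-TZVP as the estimate of the gap at ωB97M-V/def2-TZVP, usually to within 0.3 kcal/mol; against a gap's 0.2 kcal/mol, a barrier's own median move is 2.4 kcal/mol: twice as much or more; these numbers are on the change of level alone, not on how true either level is.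

Here the gap moves by 0.3 kcal/mol and so lies within the 0.3 kcal/mol that eight of ten keep; the pair's order holds: the methyl member has the lower barrier at M06-2X/def2-TZVP and at ωB97M-V/def2-TZVP.

How often such an estimate holds was counted on some computed cases of the class; for further cases it may hold less often.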